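`C[N:6]=[O:5].N[C:7](=O)[OH:9]>>C[N:6]([O:5][C:7](N)=O)[OH:9]` Of the oxygen of the nitroso group, the hydroxyl oxygen and the carbonyl carbon of the acid, whose charge changes most on the way to the transition state?

As drawn, a nitroso compound bearing a methyl group meets an acid whose carbonyl carbon bears an amino group and a hydroxyl group. N6-O9 forms, C7-O5 forms and C7-O9 breaks, while N6-O5 drops to a single bond. In the naming used below, partner A is `C[N:6]=[O:5]`, which bears O5 and N6, and partner B is `N[C:7](=O)[OH:9]`, which bears C7 and O9. The reacting atoms form a ring of four atoms at the transition state. In the calculation, where the path begins, the two partners lie side by side in one complex.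

The IAO charges on the labelled atoms, at B3LYP-D3(BJ)/def2-SVP, in e, each at the reactant end of the path, at the transition state and at the product end: N6 0.11, 0.11, 0.08; O5 -0.24, -0.41, -0.32; C7 0.58, 0.60, 0.59; O9 -0.51, -0.49, -0.44. O5 is the terminal oxygen of the nitroso group, bonded as drawn to N6 alone, and on the way to the transition state O5 has become more negative by 0.17 e: the largest such shift among the labelled atoms. Taken together, the labelled atoms bear more charge, whatever its sign, at the transition state than at either end of the path. The hydroxyl group and the carbonyl carbon both belong to the acid, and partner B as a whole bears a net charge of +0.14 e at the transition state: it has given up that much negative charge to the other partner.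

Once more in the order reactant end of the path, transition state, product end, the bonds that change have these Wiberg orders (IAO basis, at B3LYP-D3(BJ)/def2-SVP): N6-O9 0.00, 0.59, 1.04; C7-O5 0.00, 0.40, 1.03; C7-O9 1.02, 0.42, 0.00; N6-O5 1.91, 1.28, 0.88. C7 is the carbonyl carbon, flanked by the amino group and the carbonyl oxygen; it exchanges its hydroxyl oxygen O9 for the nitroso oxygen, and among the bonds that form or break the one furthest along at the transition state is C7-O9, which breaks, at 59% of its change in bond order; the one least far along is C7-O5, which forms, at 39%. Reactant end of the path, transition state, product end: in that order, the sum of the Wiberg orders of the changing bonds that end at one atom: O5 (C7-O5 and N6-O5): 1.91, 1.68, 1.91, the transition state's the lowest of the three.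

For this exchange of oxygen atoms at the carbonyl carbon, the computed path has a barrier of 65.0 kcal/mol in electronic energy above the separated molecules at ωB97M-V/def2-TZVP//B3LYP-D3(BJ)/def2-SVP in the gas phase.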